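The question: for the step `C[C:2]1=[C:3](F)[CH2:7][O:5][S@:6](=O)[CH2:1]1>>C[C:2]([C:3](F)=[CH2:7])=[CH2:1].O=[S:6]=[O:5]`, how high is the barrier, how long are the two breaking bonds at the transition state, and where on the path does that transition state lie?

The forecaster could see the structures, the bonds that change, the level and the medium, and it could see no number of the calculation. As drawn, from left to right, this step is a retro-hetero-Diels-Alder loss of sulfur dioxide from a sultine to a diene. The reactant `C[C:2]1=[C:3](F)[CH2:7][O:5][S@:6](=O)[CH2:1]1` is a ring of six atoms: C1, C2, C3, C7, O5 and S6. C2 bears a methyl group, C3 bears a fluorine, and S6 bears an oxygen outside the ring. C2 and C3 share the double bond of the ring. As drawn, C1-S6 and C7-O5 break. C1-C2 and C3-C7 rise to double bonds, C2-C3 drops to a single bond, and O5-S6 rises to a double bond.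

The forecaster reasoned from these drawings alone. It thought the methyl group on C2 would donate mildly into the new diene. It reasoned, mistakenly, that the fluorine on C3 would stabilize partial positive character there as C7-O5 lengthened; any such charge would fall on C7 and C2, the ends of the allyl unit, and not on C3. It judged that the ring should give up its sulfur dioxide on fairly mild heating, and it inferred its barrier from that heating. For the lengths, the forecaster judged C1-S6 to be long and weak from the start. It reasoned that the oxygen already on sulfur could take up electron density as that bond stretched. C1-S6 should therefore stretch from its resting length by the larger amount, and C7-O5 should stretch by a lesser one. The forecaster pictured both bonds partly broken and the diene not yet planar at the transition state. It concluded that the transition state would lie near the middle of the path.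

The energies are the place to begin the answer. For all of them, here the level is ωB97M-V/def2-TZVP//B3LYP-D3(BJ)/def2-SVP in the gas phase, energies are told in electronic energy and a barrier is measured from the minimum at the reactant end of the path, save where something else is named. This step's numbers are for its exo transition state, which lies above the endo one. The balance of the whole step comes to a 5.0 kcal/mol reaction energy at ωB97M-V/def2-TZVP//B3LYP-D3(BJ)/def2-SVP in the gas phase, in electronic energy, between the minima at the two ends of the path. The calculation gives a barrier of 27.6 kcal/mol at ωB97M-V/def2-TZVP//B3LYP-D3(BJ)/def2-SVP in the gas phase, in electronic energy, above the minimum at the reactant end of the path. The blind forecast of 28.0 kcal/mol for the barrier in electronic energy above the minimum at the reactant end of the path at ωB97M-V/def2-TZVP//B3LYP-D3(BJ)/def2-SVP in the gas phase lies 0.4 kcal/mol over the calculated value and counts as a hit.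

The two lengths are the next question, taken one bond at a time. The optimised structures have C1-S6 measuring 1.85 Å at the reactant end of the path and C1-S6 measuring 2.29 Å at the transition state. The forecast of 2.35 Å for C1-S6 is 0.06 Å longer than the calculated value and counts as a hit. On the carbon-oxygen side, the computed path has C7-O5 measuring 1.42 Å at the reactant end of the path and C7-O5 measuring 1.94 Å at the transition state. The forecast of 1.95 Å for C7-O5 is 0.01 Å longer than the calculated value and counts as a hit. The guess that C1-S6 would stretch by the larger amount does not hold, however, as C7-O5 lengthens more.

Now for the position of the transition state on the path, and with it the question of how far each bond has come. Throughout this part, by bond order is meant the Wiberg bond order in the IAO basis, by charge the IAO charge, at B3LYP-D3(BJ)/def2-SVP. The bond order of C1-S6 at the transition state, 0.42, and that of C7-O5, 0.42, are about the same. The bonds of the carbon frame show a C1-C2 bond order of 1.37 at the transition state, a C3-C7 bond order of 1.36 and a C2-C3 bond order of 1.37. The link between sulfur and the ring oxygen shows an O5-S6 bond order of 1.10.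

The charges on the four atoms that lose a bond are set out pair by pair. The calculation places -0.39 e on C1 at the reactant end of the path and -0.35 e on C1 at the transition state. At the other carbon there stand -0.07 e on C7 at the reactant end of the path and -0.16 e on C7 at the transition state. The ring oxygen has -0.56 e on O5 at the reactant end of the path and -0.66 e on O5 at the transition state. Sulfur has 1.25 e on S6 at the reactant end of the path and 1.24 e on S6 at the transition state.

The progress of each breaking bond gives the position on the path. C1-S6 stands at 53% of its change in bond order, and C7-O5 stands at 56% of its change in bond order. Over the pair, on average the two breaking bonds stand at 54% of their change in bond order. The blind forecast that the transition state would be central holds: this is a central transition state.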